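`C[C:1](=O)[N:9](O)[C:7](N)=[O:2]`

Student: If I swap the methyl group on C1 for a hydroxy group, what happens to the barrier of this acyl shift, and what does the transition state look like in each case?

Tutor: Begin with what the two reactions share. In both, a nitrogen atom, N9, carries a hydroxy group and two carbonyl carbons, C1 and C7. C7 bears an amino group and is doubly bonded to O2. The step moves the acyl carbon from nitrogen to oxygen: C1-O2 forms and N9-C1 breaks. In the drawn product N9-C7 rises to a double bond and C7-O2 drops to a single bond. The reacting atoms C1, N9, C7 and O2 make a ring of four atoms at the transition state. Written out for the methyl member, the step is `C[C:1](=O)[N:9](O)[C:7](N)=[O:2]>>C[C:1](=O)[O:2]/[C:7](N)=[N:9]/O`, and for the hydroxy member it is `N[C:7](=[O:2])[N:9](O)[C:1](=O)O>>N/[C:7]([O:2][C:1](=O)O)=[N:9]\O`.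

Now the one change. The reactant `C[C:1](=O)[N:9](O)[C:7](N)=[O:2]` has a methyl group on C1, and `N[C:7](=[O:2])[N:9](O)[C:1](=O)O` has a hydroxy group there. That position is the migrating carbon itself, the atom that takes on one bond and gives up another. The open questions are these. How high is each barrier? How long are the two bonds at C1 at each saddle point? How evenly do they change? Where does each step end?

Energies need a convention: what follows is electronic energy at ωB97M-V/def2-TZVP on geometries from B3LYP-D3(BJ)/def2-SVP in the gas phase wherever nothing else is named, with each barrier counted from the minimum at the reactant end of the path. For the barriers, the calculation gives that going from the methyl member to the hydroxy member raises the barrier in electronic energy above the minimum at the reactant end of the path at ωB97M-V/def2-TZVP//B3LYP-D3(BJ)/def2-SVP in the gas phase by 7.9 kcal/mol, from 32.6 kcal/mol to 40.5 kcal/mol.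

Next, the transition states. The varied group stands on C1, and both bonds in question end there. Take the new bond to oxygen: the calculation gives that C1-O2 at the transition state of the hydroxy member, 1.68 Å, is shorter than that bond at the transition state of the methyl member, 1.79 Å. For the bond to nitrogen, it gives that N9-C1 at the transition state of the hydroxy member, 1.83 Å, is shorter than that bond at the transition state of the methyl member, 1.93 Å.

How far have these bonds come? A word on terms: by bond order is meant the Wiberg bond order in the IAO basis, at B3LYP-D3(BJ)/def2-SVP. By that count, the mean share of their change in bond order that the two forming and breaking bonds have made at the transition state of the methyl member, 54%, and that at the transition state of the hydroxy member, 55%, are about the same, and the transition state is central in both members. As for evenness, the calculation finds that the synchronicity at the transition state of the hydroxy member, 0.94, is larger than that at the transition state of the methyl member, 0.83.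

Where does each step end? According to the calculation, the reaction energy in electronic energy between the minima at the two ends of the path at ωB97M-V/def2-TZVP//B3LYP-D3(BJ)/def2-SVP in the gas phase for the methyl member, 10.0 kcal/mol, is lower than that for the hydroxy member, 13.7 kcal/mol.

And the C1-O2 distance at the transition state, set beside the barrier?

In this pair the lower barrier in electronic energy above the minimum at the reactant end of the path at ωB97M-V/def2-TZVP//B3LYP-D3(BJ)/def2-SVP in the gas phase goes with the longer C1-O2 distance at the transition state.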